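`[CH2:2]=[N+:5]=[N-:1].O=[N+]([O-])c1ccc([C:6](c2ccccc2)=[S:7])cc1`

We begin with the ring of five atoms in which the bonds change: C2, N5, N1, C6 and S7, in the reaction `[CH2:2]=[N+:5]=[N-:1].O=[N+]([O-])c1ccc([C:6](c2ccccc2)=[S:7])cc1>>O=[N+]([O-])c1ccc([C@@:6]2(c3ccccc3)[N:1]=[N:5][CH2:2][S:7]2)cc1`. Let us read the left side slowly. C2 is the methylene end of the diazomethane, N5 is its central nitrogen and N1 its terminal nitrogen. C6 and S7 are the carbon and the sulfur of the thiocarbonyl group, and C6 also carries a phenyl ring and a nitrophenyl ring. Now the right side. C2-S7 is a new bond and N1-C6 is a new bond, and the five atoms close into a ring. C2-N5 drops to a single bond. S7-C6 drops to a single bond.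

As drawn, from left to right, this step is a 1,3-dipolar cycloaddition of a diazo compound to a thiocarbonyl group. The other way round in which these two partners could join is not computed here, so this calculation says nothing on which way round is preferred.

We have one saddle point on the board, then. How high is it? Which number do we call its barrier, and what becomes of that number as we change the kind of energy we quote? We need a convention to start from: energies are given in electronic energy at ωB97M-V/def2-TZVP//B3LYP-D3(BJ)/def2-SVP in the gas phase, unless something else is named, and a barrier is counted from the separated molecules. For this saddle point we write down a barrier in electronic energy above the separated molecules at ωB97M-V/def2-TZVP//B3LYP-D3(BJ)/def2-SVP in the gas phase that comes to 3.6 kcal/mol.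

Now we walk through the kinds of energy, one at a time, and the saddle point stays the same throughout. With zero-point energy, the board carries a barrier in electronic energy with zero-point energy above the separated molecules at ωB97M-V/def2-TZVP//B3LYP-D3(BJ)/def2-SVP in the gas phase that comes to 5.1 kcal/mol. Enthalpy is next, and we write a barrier in enthalpy above the separated molecules at ωB97M-V/def2-TZVP//B3LYP-D3(BJ)/def2-SVP in the gas phase that comes to 4.4 kcal/mol. Then comes free energy, where the harmonic treatment gives us a barrier in free energy (harmonic, 1 atm) above the separated molecules at ωB97M-V/def2-TZVP//B3LYP-D3(BJ)/def2-SVP in the gas phase that comes to 16.9 kcal/mol. Beside that entry we note that going from electronic energy to free energy (harmonic, 1 atm) at B3LYP-D3(BJ)/def2-SVP in the gas phase raises the barrier, counted from the separated molecules, by 13.3 kcal/mol.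

The low modes are the next thing to settle. The treatment after Grimme places each vibration's entropy between that of a harmonic oscillator and that of a free rotor, the softer the vibration the closer to the rotor, while zero-point energy and enthalpy stay harmonic. With this treatment we write a barrier in free energy (low modes after Grimme, 1 atm) above the separated molecules at ωB97M-V/def2-TZVP//B3LYP-D3(BJ)/def2-SVP in the gas phase that comes to 17.4 kcal/mol.

What is left on our board is the standard state. The harmonic treatment now offers a barrier in free energy (harmonic, 1 M) above the separated molecules at ωB97M-V/def2-TZVP//B3LYP-D3(BJ)/def2-SVP in the gas phase that comes to 15.1 kcal/mol. Low modes after Grimme offer a barrier in free energy (low modes after Grimme, 1 M) above the separated molecules at ωB97M-V/def2-TZVP//B3LYP-D3(BJ)/def2-SVP in the gas phase that comes to 15.5 kcal/mol.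

Where does the step lead? It ends at the closed ring `O=[N+]([O-])c1ccc([C@@]2(c3ccccc3)N=NCS2)cc1`. We note a reaction energy in electronic energy between the minima at the two ends of the path at B3LYP-D3(BJ)/def2-SVP in the gas phase that comes to -17.1 kcal/mol. We also note a reaction energy in electronic energy between the minima at the two ends of the path at ωB97M-V/def2-TZVP//B3LYP-D3(BJ)/def2-SVP in the gas phase that comes to -26.8 kcal/mol.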